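Start with the groups in the drawing: in `C=[C:1](C)[C:5](C)(O)[N:8]=[C:9]=O>>C=[C:1](C)[C:9](=O)/[N:8]=[C:5](/C)O`, C5 bears a methyl group and a hydroxyl group, C1 is an alkene carbon with a methyl group and a methylene end, and N8 joins C5 to C9, the central carbon of an isocyanate group. A class here gathers steps in which the same bonds change; in this step a carbon-carbon bond forms, a carbon-carbon bond breaks, a carbon-nitrogen single bond becomes a double bond and a carbon-nitrogen double bond becomes a single bond; its fellow members are steps that start from one molecule, from two public data sets, recomputed here. For the class it counts which bonds change and which of them share an atom, nothing else in the molecule; no member has more than 10 non-hydrogen atoms.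

The reactant is one open-chain molecule, and the product is an isomer of it. C1 and C9 share no bond in the reactant; the chain through C5 and N8 links them. The C5-C1 bond breaks and the C1-C9 bond forms, and C1 brings its methyl group and methylene end to the new bond. In the same step the C5-N8 bond rises to a double bond and the N8-C9 bond drops to a single bond. At the saddle point the reacting atoms C1, C5, N8 and C9 form a ring of four atoms. The product is again an open chain, in which C9 is a carbonyl carbon bearing the alkenyl unit, and C5 now bears its methyl group and hydroxyl group on a carbon-nitrogen double bond.

In this class one molecule passes through the saddle point; its barriers here are measured from the minimum at the reactant end of the path, at B3LYP-D3(BJ)/def2-SVP, gas phase, on that level's own geometries and harmonic frequencies. The energy that vibrations keep at absolute zero, the zero-point energy, differs between starting point and saddle point: that difference is added to the electronic barrier. With zero-point energy the barrier of this step reads 62.9 kcal/mol, in electronic energy 64.7 kcal/mol: they differ by the correction, -1.8 kcal/mol. -2.6 kcal/mol is the median correction over 139 of the class's steps, and -3.7 kcal/mol to -1.7 kcal/mol holds four in five of them; the step told here lies inside that range. To estimate a further step of this class, take 2.6 kcal/mol off its electronic barrier and expect to be within 1.1 kcal/mol, as for at least four in five counted steps. Here: 62.1 kcal/mol with the median correction, 62.9 kcal/mol by the calculation: 0.8 kcal/mol apart, inside the margin.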